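As drawn in `COC(=O)[C:2]1=[CH:9][C@@H:3]2[C@@](C)(Cl)C[C@H:1]1[O:8][C:6]2=O>>COC(=O)[C:2]1=[CH:1]C[C@](C)(Cl)[CH:3]=[CH:9]1.O=[C:6]=[O:8]`, the reactant carries a methyl ester group on the alkene carbon C2, whose double-bond partner C9 bears one hydrogen. C3, bonded to C9, bears one hydrogen and stands next to a ring carbon that holds both a methyl group and a chlorine atom. C1, bonded to C2, bears one hydrogen and stands next to a methylene carbon, which is in turn bonded to the carbon with the methyl group and the chlorine atom. The all-carbon ring of the reactant holds six atoms. A lactone link connects two of them: C3 is joined to the carbonyl carbon C6, C6 to the oxygen O8, and O8 to C1. The reaction removes this link. C3-C6 breaks and C1-O8 breaks, and C6 departs with both its oxygens as carbon dioxide, in which O8-C6 rises to a double bond. In the remaining ring, C9-C2 drops to a single bond, C3-C9 rises to a double bond and C2-C1 rises to a double bond. C3 and C1, each with its one hydrogen, are now alkene carbons. We have computed 30 reactions of this reaction's class ourselves and counted them into a card (the numbers of one class's reactions, counted together); as drawn, each of them is a retro-Diels-Alder loss of carbon dioxide from the bicyclic adduct of a 2-pyrone and an alkene; without exception they start from the adduct of 2-pyrone or methyl 2-pyrone-5-carboxylate and a 1,1-disubstituted alkene. A barrier counts from the minimum at the reactant end of the path; all energies are electronic, at ωB97M-V/def2-TZVP//B3LYP-D3(BJ)/def2-SVP in the gas phase. The card's barriers have a median of 38.0 kcal/mol; eight of ten lie between 35.9 kcal/mol and 39.7 kcal/mol. Estimating each member by the median of all the others gives a mean absolute error of 1.2 kcal/mol, and 80% of the members come out within two kcal/mol. The card's estimate for this reaction, made without it, comes to 38.1 kcal/mol. Computed, this reaction's barrier comes to 37.9 kcal/mol. That lies inside the span of the card's middle eight tenths. The estimate is 0.2 kcal/mol too high; this miss is smaller than the card's mean error, 1.2 kcal/mol. At the saddle point, for C3-C6 the card's middle eight tenths run from 1.77 Å to 1.84 Å, the card's estimate is 1.81 Å, the calculated length 1.84 Å; for C1-O8 the card's middle eight tenths run from 2.11 Å to 2.23 Å, the card's estimate is 2.16 Å, the calculated length 2.11 Å.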